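Student: In `C[n:8]1[n:6][n:5][c:1](CC(F)F)[n:3]1>>C[N-:8][N+:3]#[C:1]CC(F)F.[N:6]#[N:5]`, which bonds have to be broken and which have to be made?

Tutor: C1-N5 and N8-N6 are the two bonds that break, and every bond on the product side joins atoms that are already bonded in the reactant. As drawn, from left to right, this step is a loss of dinitrogen from a 2-substituted tetrazole to a nitrile imine. Look at the left side of the arrow. The reactant is a single molecule, a five-membered ring of four nitrogens and one carbon, and it carries no formal charges. C1 bears a difluoroethyl chain: a methylene end is joined to the ring, and the outer carbon of the chain bears two fluorines. N8 bears a methyl group. N5 is the partner of C1 in the bond that breaks, and N6 is the partner of N8. N5 and N6 are bonded to each other, which places the two breaking bonds at either end of N6-N5. The right side of the arrow holds two molecules. N6 and N5 end as dinitrogen, where N6-N5 is drawn as a triple bond. The three other ring atoms, N8, N3 and C1, make up the open chain of the nitrile imine, and C1-N3 is drawn there as a triple bond. In that chain N3 carries a formal plus charge and N8 a formal minus charge, which makes the nitrile imine neutral overall. Geometries, harmonic frequencies and energies are all computed at B3LYP-D3(BJ)/def2-SVP in the gas phase; each reaction energy is the difference between the separate, relaxed molecules of the two sides: what the product side has, less what the reactant side has; in this class one molecule becomes two; each species counts as an ideal gas at 1 atm, 298.15 K. The electronic reaction energy of this step, 28.5 kcal/mol, becomes 11.9 kcal/mol in free energy: the correction amounts to -16.6 kcal/mol. One molecule ends as two, so vibration has turned into free motion: the entropy term alone comes to -13.1 kcal/mol; zero-point energy and thermal enthalpy make up the other -3.5 kcal/mol of the correction. Across all classes, over 8,144 computed steps in which one molecule becomes two (none larger than 24 non-hydrogen atoms), the correction has a median of -15.1 kcal/mol, and four in five lie between -17.1 kcal/mol and -13.3 kcal/mol; for a similar step of a class not counted here: take 15.1 kcal/mol off its electronic reaction energy; margin 2.0 kcal/mol. The margin is too narrow for some kinds of splitting, though, which take off about 18 kcal/mol. Within the class, over 274 counted steps, the correction has its median at -16.5 kcal/mol; -17.2 kcal/mol to -15.7 kcal/mol holds four of five; this step's own correction lies inside that range. The reaction energy in free energy of a further step of this class is estimated by its electronic reaction energy less 16.5 kcal/mol, the margin being 0.8 kcal/mol, as far as that range reaches from the median; what the margin covers is the correction's spread, not the error of a reaction energy. On this step, by the count of molecules alone, 28.5 kcal/mol less 15.1 kcal/mol gives 13.4 kcal/mol, 1.5 kcal/mol from the computed 11.9 kcal/mol: inside the count's margin of 2.0 kcal/mol. By the class's median, 28.5 kcal/mol less 16.5 kcal/mol, the estimate for this step is 12.0 kcal/mol: a gap of 0.1 kcal/mol to the computed 11.9 kcal/mol, inside the class's margin of 0.8 kcal/mol; here the class's rule comes nearer.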